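`CC(C)(C)[C:5]1=[CH:8][CH2:9][C:1](=O)[O:6][CH2:7]1`

C9-C1 breaks and C7-O6 breaks in this reaction, and no bond is made between atoms that start apart. The remaining changes are changes of order: C9-C8 rises to a double bond, C5-C7 rises to a double bond, O6-C1 rises to a double bond, and C8-C5 drops to a single bond. The whole change, with its atoms labelled, is `CC(C)(C)[C:5]1=[CH:8][CH2:9][C:1](=O)[O:6][CH2:7]1>>CC(C)(C)[C:5]([CH:8]=[CH2:9])=[CH2:7].O=[C:1]=[O:6]`.

The reactant `CC(C)(C)[C:5]1=[CH:8][CH2:9][C:1](=O)[O:6][CH2:7]1` is a cyclic ester, and its ring has six members: five carbons and one oxygen. Walking round the ring from the carbonyl carbon, C1 carries the exocyclic carbonyl oxygen and is joined to the ring oxygen O6. O6 is joined to C7, a methylene carbon. C7 is joined to C5, an alkene carbon that has no hydrogen and carries the tert-butyl group. C8 is the other alkene carbon and bears one hydrogen. C9, a second methylene carbon, links C8 back to C1, so the ring closes. The tert-butyl group is the one carbon substituent on the ring, and C5 keeps all three of its neighbours: C7, C8 and that group.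

The atoms of the ring end up in two molecules. C1 and O6, with the carbonyl oxygen, depart as carbon dioxide `O=C=O`. The four carbons C7, C5, C8 and C9 remain as an open chain, the diene `[CH2:9]=[CH:8][C:5](=[CH2:7])C(C)(C)C`, with methylene ends at C7 and C9. The tert-butyl group ends up on C5, an inner carbon of the diene next to the methylene end C7, and C8 keeps its one hydrogen. No hydrogen moves between atoms in the drawn change, and the diene has no ring.

This reaction's class has a card, which rests on 34 reactions of our own computing; each is, as drawn, a retro-hetero-Diels-Alder loss of carbon dioxide from a 3,6-dihydro-2-pyranone to a diene, and has a path that joins its two ends; all of them start from a 3,6-dihydro-2-pyranone with a group at position 5. At ωB97M-V/def2-TZVP//B3LYP-D3(BJ)/def2-SVP in the gas phase, all energies are electronic; a barrier counts from the minimum at the reactant end of the path. The card's barriers have a median of 46.3 kcal/mol; eight of ten lie between 44.6 kcal/mol and 47.2 kcal/mol. The card's test on itself: each member is left out in turn and given the median of the others; the mean absolute error is 0.8 kcal/mol, and 85% of the estimates lie within two kcal/mol. This reaction's own estimate, made without it, is 46.3 kcal/mol. Calculated, the barrier is 46.9 kcal/mol. Against the card's middle eight tenths this barrier lies inside the span. At 0.6 kcal/mol too low, the estimate's miss is about as large as the card's mean error of 0.8 kcal/mol. At the saddle point, for C9-C1 eight of ten of the card's reactions have 1.77 Å to 1.82 Å, the card estimates 1.79 Å, and the calculation gives 1.77 Å; for C7-O6 eight of ten of the card's reactions have 2.13 Å to 2.18 Å, the card estimates 2.16 Å, and the calculation gives 2.17 Å. The saddle point is central, judged by how far the bond changes have come.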